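The five-membered carbon ring of the reactant `C[Si:9](C)(C)[C@H:6]1[CH:4]=[CH:2][C:8](c2ncco2)=[CH:5]1` carries two substituents as drawn. C6 is its one saturated ring carbon, and it holds a hydrogen and a trimethylsilyl group. C8 holds an oxazole ring, attached through the carbon between the ring's nitrogen and oxygen. C5 links C8 to C6. C4, the other neighbour of C6, carries a hydrogen, as do C2 and C5.

In this step the silyl group walks to the neighbouring ring carbon: Si9-C6 breaks and Si9-C4 forms. The ring's double bonds change places: C6-C5 rises to a double bond, C2-C8 rises to a double bond, C4-C2 drops to a single bond and C8-C5 drops to a single bond. The product `C[Si:9](C)(C)[C@@H:4]1[CH:6]=[CH:5][C:8](c2ncco2)=[CH:2]1` has silicon and hydrogen on C4, and the oxazole stays on C8.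

How high is the barrier to this shift? And how far does that number differ from level to level? The saddle point and the minima on both sides were optimised at B3LYP-D3(BJ)/def2-SVP in the gas phase, and the other levels are single points on those structures.

Barriers are counted from the reactant at its lowest located minimum; unless something else is named they are given in electronic energy, in the gas phase, at B3LYP-D3(BJ)/def2-SVP. In the calculation, the move of silicon from C6 to C4 costs a barrier of 14.5 kcal/mol in electronic energy above the reactant at its lowest located minimum at B3LYP-D3(BJ)/def2-SVP in the gas phase. The first single point on those structures gives a barrier of 12.3 kcal/mol in electronic energy above the reactant at its lowest located minimum at M06-2X/6-311+G(d,p)//B3LYP-D3(BJ)/def2-SVP in the gas phase. The second comes out at a barrier of 12.0 kcal/mol in electronic energy above the reactant at its lowest located minimum at M06-2X/6-31G(d)//B3LYP-D3(BJ)/def2-SVP in the gas phase.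

Now the two ends of the step. Reactant and product are enantiomers, so any energy gap between them can only come from the conformers computed. Between them the calculation has a -0.4 kcal/mol reaction energy in electronic energy between the separate, relaxed molecules of the two sides at B3LYP-D3(BJ)/def2-SVP in the gas phase. The first single point brings a -0.4 kcal/mol reaction energy in electronic energy between the separate, relaxed molecules of the two sides at M06-2X/6-311+G(d,p)//B3LYP-D3(BJ)/def2-SVP in the gas phase. The second brings a -0.4 kcal/mol reaction energy in electronic energy between the separate, relaxed molecules of the two sides at M06-2X/6-31G(d)//B3LYP-D3(BJ)/def2-SVP in the gas phase.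

Back to the barrier: how far apart do these levels put it? Going from B3LYP-D3(BJ)/def2-SVP to M06-2X/6-311+G(d,p)//B3LYP-D3(BJ)/def2-SVP, in electronic energy in the gas phase, lowers the barrier, counted from the reactant at its lowest located minimum, by 2.1 kcal/mol. For the second single point, going from B3LYP-D3(BJ)/def2-SVP to M06-2X/6-31G(d)//B3LYP-D3(BJ)/def2-SVP, in electronic energy in the gas phase, lowers the barrier, counted from the reactant at its lowest located minimum, by 2.5 kcal/mol.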